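How high is the barrier when this ketene meets this aldehyde, and how far does that figure differ from one surrounding to another?

Let us start with the drawing, `CC(C)[C:1](C)=[C:5]=O.FC(F)C[CH:3]=[O:4]>>CC(C)[C@@:1]1(C)[C:5](=O)[O:4][C@H:3]1CC(F)F`, and look at what stands on each reacting atom. In the ketene, C1 carries a methyl group and an isopropyl group and is doubly bonded to C5. C5 carries no further group, just the terminal oxygen through a second double bond, so it stands between two double bonds. In the aldehyde, C3 carries one hydrogen and a chain: a methylene group leading on to a carbon with two fluorine atoms and one hydrogen. The two fluorine atoms therefore stand on neither C3 nor its neighbour. O4 is the aldehyde oxygen, doubly bonded to C3 and bonded to nothing else.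

Now read across the arrow. Every atom of both partners is still there on the right, so nothing leaves. Two bonds form: C1-C3 and C5-O4. C1-C5 drops to a single bond, and C3-O4 drops to a single bond. Walking from C1 through C3, O4 and C5 brings you back to C1, so a ring closes. The product as drawn carries a four-membered ring of three carbons and one oxygen, a beta-lactone, and the terminal oxygen of the ketene stands outside that ring as its carbonyl oxygen. C1 ends with four carbon neighbours: the methyl group, the isopropyl group, C3 and C5. C3 ends with its hydrogen, its chain, C1 and O4, and both atoms are drawn as stereocentres.

Each number in a solvent rests on single points at the gas-phase geometries, in electronic energy at B3LYP-D3(BJ)/def2-SVP, and is set against the gas phase; the barrier is counted from the complex of the two partners; up to 0.5 kcal/mol counts as about the same. For this step the calculation gives a barrier of 28.3 kcal/mol in the gas phase. In acetonitrile the conductor-like model lowers the barrier by 0.5 kcal/mol and SMD lowers it by 0.4 kcal/mol: both count as about the same as in the gas phase. In toluene the conductor-like model lowers the barrier by 0.2 kcal/mol and SMD lowers it by 0.2 kcal/mol: both count as about the same as in the gas phase. Acetonitrile and toluene leave the barrier about where the other does, 0.3 kcal/mol apart, both in the conductor-like model. The charges are IAO charges. The labelled atoms are C1 and C5, the two carbons of the ketene's double bond, and C3 and O4, the carbon and oxygen of the aldehyde group; at them C1-C3 and C5-O4 form, while C1-C5 and C3-O4 each drop to a single bond. At the transition state the labelled atoms bear about as much charge, signs aside, as at the reactant end of the path. In every 100 steps computed alike whose labelled atoms bear about as much charge, signs aside, at the transition state, acetonitrile in the conductor-like model lowers the barrier in 51, raises it in 16 and leaves it about the same in 33: this step belongs to the 33 with about the same barrier; in SMD acetonitrile leaves this step's barrier about the same.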